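What barrier and what transition state does the step `C/[CH:9]=[CH:2]\[CH:7]=[CH2:5].FC(F)[CH:6]=[O:1]>>C[C@@H:9]1[CH:2]=[CH:7][CH2:5][O:1][C@@H:6]1C(F)F` have? The forecaster could see the structures, the bonds that change and the level of the calculation; it could see no number from the calculation. As drawn, from left to right, this step is a hetero-Diels-Alder reaction of a diene with a heterodienophile. Partner A is `[CH2:5]=[CH:7]/[CH:2]=[CH:9]\C`, which bears C2, C5, C7 and C9, and partner B is `[O:1]=[CH:6]C(F)F`, which bears O1 and C6.

The drawn structures settle the bookkeeping. Two bonds form, C9-C6 and C5-O1, and a six-membered ring closes. C2-C7 rises to a double bond. C9-C2, C7-C5 and C6-O1 each drop to a single bond. C9 carries a methyl group, and C6 carries the difluoromethyl group.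

The forecaster reasoned that the two fluorines would make C6 the electrophilic end of the carbonyl. It reasoned, probably mistakenly, that the alkyl group would make C9 the more electron-rich end of the diene; a terminal methyl group usually makes the far end, here C5, the richer one. From this the forecaster expected C9-C6 to be considerably more advanced than C5-O1 at the transition state. It expected C5-O1 to be noticeably longer than C9-C6, with the oxygen still largely a spectator. For the barrier, the forecaster expected the difluoromethyl group to lower it relative to a plain aldehyde. The forecaster reasoned that the cis methyl group would cost energy as the diene takes up its reactive shape. It judged that the barrier would be set by the balance of these two effects. The forecaster concluded that the transition state would be central, with the cyclic array only partly built.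

Now the calculation. Its transition state is exo, and the reacting atoms form a ring of six atoms. The saddle point shows C9-C6 at 2.06 Å at the transition state. The forecast of 2.05 Å for C9-C6 was 0.01 Å too short, which counts as a hit. The second forming bond comes in with C5-O1 at 2.08 Å. The forecast of 2.35 Å for C5-O1 was 0.27 Å too long. The closed ring has C9-C6 at 1.54 Å at the product end of the path and C5-O1 at 1.41 Å.

Next comes the height of the climb. What follows is electronic energy at ωB97M-V/def2-TZVP on geometries from B3LYP-D3(BJ)/def2-SVP in the gas phase, with each barrier counted from the separated molecules, wherever nothing else is named. One set of structures, the saddle point and the minima on both sides as optimised at B3LYP-D3(BJ)/def2-SVP, gives a barrier in electronic energy above the separated molecules in the gas phase of 19.9 kcal/mol at B3LYP-D3(BJ)/def2-SVP, 19.0 kcal/mol at B3LYP-D3(BJ)/6-31G(d), 23.4 kcal/mol at M06-2X/6-311+G(d,p), 21.2 kcal/mol at PBE0-D3(BJ)/def2-TZVP and 25.7 kcal/mol at ωB97M-V/def2-TZVP. The blind forecast of 23.0 kcal/mol for the barrier in electronic energy above the separated molecules at ωB97M-V/def2-TZVP//B3LYP-D3(BJ)/def2-SVP in the gas phase was 2.7 kcal/mol too low. Going from the gas phase to the SMD (solvation model based on density) continuum model of toluene at B3LYP-D3(BJ)/def2-SVP, in electronic energy, moves the barrier, counted from the separated molecules, by 0.3 kcal/mol: the two values count as about the same. Going from the gas phase to the SMD (solvation model based on density) continuum model of acetonitrile at B3LYP-D3(BJ)/def2-SVP, in electronic energy, moves the barrier, counted from the separated molecules, by 0.2 kcal/mol: the two values count as about the same. For the step as a whole, the computed figure is a reaction energy of -33.5 kcal/mol at ωB97M-V/def2-TZVP//B3LYP-D3(BJ)/def2-SVP in the gas phase, in electronic energy, between the separate, relaxed molecules of the two sides.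

What remains is the look of the saddle point. On the frontier orbitals, the gap from the HOMO of partner A to the LUMO of partner B at B3LYP-D3(BJ)/def2-SVP, 4.4 eV, is smaller than the gap from the HOMO of partner B to the LUMO of partner A at B3LYP-D3(BJ)/def2-SVP, 7.1 eV. By bond order is meant the Wiberg bond order in the IAO basis, by charge the IAO charge, at B3LYP-D3(BJ)/def2-SVP. Partner A has given up 0.24 e of charge at the transition state, and partner B has taken up 0.24 e of charge at the transition state. The two forming bonds stand with a C9-C6 bond order of 0.45 at the transition state and a C5-O1 bond order of 0.34. Along the diene chain the same structure has a C2-C7 bond order of 1.44, a C9-C2 bond order of 1.35 and a C7-C5 bond order of 1.48. The carbonyl shows a C6-O1 bond order of 1.45. Along the path the bonds change in one stage. C9-C6 stands at 46% of its change in bond order at the transition state, and C5-O1 stands at 35% of its change in bond order. The pair has a synchronicity of 0.86 at the transition state. The two forming bonds have made 40% of their change in bond order on average at the transition state. The blind forecast that the transition state would be central holds: the saddle point is central.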